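`Cc1cccc([C:3]#[N+:1][S-:2])c1.C[CH:4]=[CH2:8]>>Cc1cccc([C:3]2=[N:1][S:2][C@@H:4](C)[CH2:8]2)c1`

`Cc1cccc([C:3]#[N+:1][S-:2])c1.CO[CH:4]=[CH2:8]>>CO[C@@H:4]1[S:2][N:1]=[C:3](c2cccc(C)c2)[CH2:8]1`

Each of the two reactions drawn here, read from left to right, is a 1,3-dipolar cycloaddition of a nitrile sulfide to an alkene.

Same in both: the nitrile sulfide, a three-atom chain C3, N1, S2, drawn with a triple bond C3-N1, a formal plus on N1 and a formal minus on S2. C3 carries a phenyl ring with a methyl group meta to it; that ring and its methyl are spectators in the drawing. Also the same: the alkene C4-C8, whose C8 end is a bare methylene. Two bonds form, C3-C8 and S2-C4, so the ends of the chain close onto the two alkene carbons. Nothing breaks outright. C8-C4 drops to a single bond, C3-N1 is drawn double in the product, and N1 and S2 end up formally neutral.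

The one change is the group on C4, an atom that gains a bond. The methyl member has a methyl group there, making its alkene propene. The methoxy member has a methoxy group there, attached through oxygen, making its alkene methyl vinyl ether.

Each product is a five-membered ring of three carbons, one nitrogen and one sulfur. In each, C4 is a stereocentre bonded to S2 and C8.

Either member's barrier starts from the separated molecules; the barriers are given in electronic energy, in the gas phase; the geometries come from B3LYP-D3(BJ)/def2-SVP for both levels; at 1.0 kcal/mol or less a gap counts as too close to call.

The barriers at B3LYP-D3(BJ)/def2-SVP are 5.2 kcal/mol for the methyl member and 4.0 kcal/mol for the methoxy member: the methoxy member has the lower barrier, by 1.2 kcal/mol.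

For the methyl member the barrier at ωB97M-V/def2-TZVP is 9.8 kcal/mol, for the methoxy member it is 9.4 kcal/mol: 0.4 kcal/mol apart, and so too close to call.

From B3LYP-D3(BJ)/def2-SVP to ωB97M-V/def2-TZVP the methyl member's barrier moves by +4.6 kcal/mol and the methoxy member's by +5.4 kcal/mol: the gap (the methoxy member's barrier less the methyl member's) goes from -1.2 kcal/mol to -0.4 kcal/mol and so moves by 0.8 kcal/mol.

Over 522 counted pairs, made of 364 reactions of this class, a barrier's move has a median size of 5.1 kcal/mol, a gap's move one of 0.4 kcal/mol, and eight of ten gaps move by no more than 0.8 kcal/mol; of the 284 pairs whose gap is called at B3LYP-D3(BJ)/def2-SVP, the order at ωB97M-V/def2-TZVP is the same in 243, the reverse in none and too close to call in 41; the count takes in this pair too.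

For a further pair of this class, what the gap is at B3LYP-D3(BJ)/def2-SVP serves as the estimate at ωB97M-V/def2-TZVP, and eight of ten stay within 0.8 kcal/mol of that; the barriers themselves move at least twice as far: 5.1 kcal/mol in the median against 0.4 kcal/mol; these numbers are on the change of level alone, not on how true either level is.

Here the gap moves by 0.8 kcal/mol, which is within the allowance of 0.8 kcal/mol; and the order that is called at B3LYP-D3(BJ)/def2-SVP cannot be called at ωB97M-V/def2-TZVP.

How often such an estimate holds was counted on some computed cases of the class; for further cases it may hold less often.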